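I start with what is drawn. The reactant is `[H]/N=[C:4](\[N:2](C)C)[CH2:3][C:5]#C`. C4 is the imine carbon. It carries the imino nitrogen with its hydrogen, the dimethylamino nitrogen N2, and the methylene carbon C3. C3 in turn carries C5, the inner carbon of an alkyne that ends in a hydrogen. N2 has two methyl groups beside its link to C4.

Now the products. One is `N=[C:4]=[CH2:3]`, which keeps C3, C4 and the imino nitrogen. The other is `C#[C:5][N:2](C)C`, in which N2 sits on C5. I list the changes. N2-C5 forms. C3-C5 breaks. N2-C4 breaks. C3-C4 rises to a double bond. The four reacting atoms N2, C4, C3 and C5 make a ring of four atoms at the transition state. I commit to that picture and go on.

What would one expect from the structures alone? The forecaster reasoned that a carbon-carbon single bond has to be cut inside a four-center arrangement, so the barrier should be large. It thought both fragments costly to make, so the transition state should be late. The forecaster pictured the stretching of C3-C5 as the event that would push the amino nitrogen off C4 toward C5. On the sequence, it therefore expected C3-C5 to change before N2-C5. The forecaster concluded that this offset should give two stages over one barrier.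

Now I walk the path. I need conventions before any value: the level is B3LYP-D3(BJ)/def2-SVP in the gas phase and the energies are given in electronic energy, unless something else is named; a barrier is counted from the minimum at the reactant end of the path. For the bonds, charges are IAO charges and bond orders are Wiberg bond orders in the IAO basis.

I stop at a point in the opening part of the stretch and look at the gap between N2 and C5, with the two old bonds beside it: at 25% of the stretch of the path in which the bonds change the electronic energy at B3LYP-D3(BJ)/def2-SVP in the gas phase is 53.5 kcal/mol above the minimum at the reactant end of the path, with N2-C5 at 1.81 Å (bond order 0.44), C3-C5 at 1.52 Å (0.99), N2-C4 at 1.47 Å (0.92).

That point invites the question of sequence. Which of the two bonds at C5 moves, the new one to nitrogen or the old one to carbon? The blind forecast that C3-C5 would change before N2-C5 along the path does not hold: along the path C3-C5 lags behind N2-C5. To place both on the path: N2-C5 reaches half of its change at 32% of the stretch of the path in which the bonds change, and C3-C5 reaches half of its change at 56% of that stretch.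

What about the old link of nitrogen to C4? For this bond, N2-C4 reaches half of its change at 70% of that stretch.

Next I go to the top of the profile. There I want to see how the same three bonds stand in the four-membered ring: at 64% of the stretch of the path in which the bonds change the electronic energy at B3LYP-D3(BJ)/def2-SVP in the gas phase is 84.3 kcal/mol above the minimum at the reactant end of the path, with N2-C5 at 1.45 Å (bond order 0.94), C3-C5 at 2.21 Å (0.30), N2-C4 at 1.66 Å (0.67).

Where does that summit lie among the bond changes? As to position, the blind forecast that the transition state would be late holds: judged by how far the bond changes have come, the transition state is late.

Then the form of the whole path. Is there a resting point anywhere between the events at C5 and the release from C4? Concerning the shape, the forecast that the path would run in two stages holds: the path runs in two stages through a single transition state, with no minimum between them.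

Now the height itself. The climb from the reactant minimum ends in a barrier in electronic energy above the minimum at the reactant end of the path at B3LYP-D3(BJ)/def2-SVP in the gas phase that comes to 84.3 kcal/mol. A single-point energy on the same geometries yields a barrier in electronic energy above the minimum at the reactant end of the path at ωB97M-V/def2-TZVP//B3LYP-D3(BJ)/def2-SVP in the gas phase that comes to 87.4 kcal/mol.

One item is left, the size of the barrier. The blind forecast of 52.0 kcal/mol for the barrier in electronic energy above the minimum at the reactant end of the path at B3LYP-D3(BJ)/def2-SVP in the gas phase lies 32.3 kcal/mol under the calculated value.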